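`CC(C)/[N:3]=[CH:6]/[CH:2]=[CH:4]\[O:7][SiH:8](C)C>>CC(C)[N:3](/[CH:6]=[CH:2]\[CH:4]=[O:7])[SiH:8](C)C`

`C[SiH:8](C)[O:7]/[CH:4]=[CH:2]\[CH:6]=[N:3]\C1CC1>>C[SiH:8](C)[N:3](C1CC1)/[CH:6]=[CH:2]\[CH:4]=[O:7]`

Read from left to right, both reactions drawn here are of one class: each is a 1,5-shift of a silyl group from oxygen to nitrogen.

Same core in both: an open chain of five atoms, N3, C6, C2, C4 and O7, with a silyl group parked on O7. That group is Si8 carrying a hydrogen and two methyl groups, and Si8 keeps all three substituents throughout. Each starting molecule is an imine at one end, with the double bond between N3 and C6. A second double bond joins C2 and C4, and O7 sits on C4.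

The bond work is identical for the two reactions. N3-Si8 forms and O7-Si8 breaks, taking the silicon from one end of the chain to the other. C4-O7 rises to a double bond, and so does C6-C2. N3-C6 drops to a single bond, and C2-C4 does too.

The changed group is the one on N3, the atom that gains the new bond, so it sits directly on a reacting atom. The isopropyl member has an open branched group there, attached through its middle carbon. The cyclopropyl member has a three-membered carbon ring, attached through one ring carbon.

Each product is an aldehyde at the C4 end and an enamine at the other, with its nitrogen holding the silyl group and the isopropyl or cyclopropyl group.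

The two barriers have the same kind of zero: the reactant at its lowest located minimum; the geometries come from B3LYP-D3(BJ)/def2-SVP for both levels; all barriers here are electronic energies in the gas phase; at 1.0 kcal/mol or less a gap counts as too close to call. At M06-2X/def2-TZVP the calculation gives 6.7 kcal/mol for the isopropyl member and 9.7 kcal/mol for the cyclopropyl member, a gap of 3.0 kcal/mol with the isopropyl member as the lower. At ωB97M-V/def2-TZVP the barrier is 5.6 kcal/mol for the isopropyl member and 8.0 kcal/mol for the cyclopropyl member: the isopropyl member has the lower barrier, by 2.4 kcal/mol. Set against M06-2X/def2-TZVP, ωB97M-V/def2-TZVP moves the isopropyl member's barrier by -1.1 kcal/mol and the cyclopropyl member's by -1.7 kcal/mol; the cyclopropyl member's barrier less the isopropyl member's makes a gap of +3.0 kcal/mol before the change and of +2.4 kcal/mol after, a move of 0.6 kcal/mol. For the 72 pairs counted in this class, which 62 reactions make up, the sizes of the moves have these medians: 1.3 kcal/mol for a barrier, 0.4 kcal/mol for a gap; for eight of ten gaps the move is 0.7 kcal/mol or less; where the gap is called at M06-2X/def2-TZVP, in 51 pairs, the order holds at ωB97M-V/def2-TZVP in 50, turns in none and is too close to call in 1; this pair is one of those counted. Turning to a further pair of the class, the gap at ωB97M-V/def2-TZVP is estimated as the gap at M06-2X/def2-TZVP, plus or minus 0.7 kcal/mol in eight cases of ten; a single barrier is another matter: its median move, 1.3 kcal/mol, is at least twice the gap's, 0.4 kcal/mol; what is counted is what the change of level does to a pair's gap, not the error of either level. With 0.6 kcal/mol, the move of this pair's gap lies within the allowance of 0.7 kcal/mol; the pair's order holds: the isopropyl member has the lower barrier at M06-2X/def2-TZVP and at ωB97M-V/def2-TZVP.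

How often such an estimate holds was counted on some computed cases of the class; for further cases it may hold less often.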